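Question: which bonds change in the step `CCC[C:6](=[O:2])[CH:8]=[C:1]=[O:4].[CH2:3]=[O:7]>>CCC[C:6]1=[CH:8][C:1](=[O:4])[O:7][CH2:3][O:2]1`, and how high is its barrier?

C6 carries a propyl chain and the carbonyl oxygen O2, and its other neighbour is C8, which bears one hydrogen. C8 is joined to C1, the central carbon of the ketene unit, and C1 carries the terminal oxygen O4. In the partner, C3 is a methylene end doubly bonded to O7. Two bonds form, O2-C3 and C1-O7. As drawn, C6-C8 rises to a double bond, while O2-C6, C8-C1 and C3-O7 each drop to a single bond. The drawn product holds a six-membered ring.

The step drawn here, read from left to right, is a [4+2] cycloaddition of an alpha-oxoketene with a carbonyl compound to a 1,3-dioxin-4-one.

From these structures one would expect C1 to be strongly electrophilic and O7 to be the nucleophilic end of its partner. The forecaster reasoned that the pairing of O2 with C3 would be weaker. It concluded that C1-O7 should change before O2-C3. The forecaster argued that the complementary polarity of the partners should hold the barrier down. It reasoned that trading two weak pi bonds for two carbon-oxygen sigma bonds should release much energy and should put the transition state early. It expected one continuous stage through the single saddle point, with the second bond forming smoothly once the first was established.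

Now the path itself. Unless something else is named, an energy here is an electronic energy at B3LYP-D3(BJ)/def2-SVP in the gas phase, and a barrier is counted from the complex of the two partners. The bond orders are of Wiberg's kind, in the IAO basis. The bonds to watch are O2-C3 and C1-O7: 2% into the stretch of the path in which the bonds change, the electronic energy at B3LYP-D3(BJ)/def2-SVP in the gas phase stands at 3.2 kcal/mol above the complex of the two partners; O2-C3 is 2.36 Å long (bond order 0.09), C1-O7 is 2.50 Å long (0.05).

Where does the transition state lie? The transition state comes at 31% of the stretch of the path in which the bonds change. The barrier at that saddle point comes out as a barrier in electronic energy above the complex of the two partners at ωB97M-V/def2-TZVP//B3LYP-D3(BJ)/def2-SVP in the gas phase that comes to 7.7 kcal/mol. Beside it stands a barrier in electronic energy above the complex of the two partners at B3LYP-D3(BJ)/def2-SVP in the gas phase that comes to 4.0 kcal/mol. The blind forecast of 11.0 kcal/mol for the barrier in electronic energy above the complex of the two partners at B3LYP-D3(BJ)/def2-SVP in the gas phase was 7.0 kcal/mol too high.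

On the position of the saddle point, the blind forecast that the transition state would be early holds: judged by how far the bond changes have come at the transition state, 15% on average (under 40% early, over 60% late), the transition state is early; the per cent of the stretch says where it lies on the way, which is another measure.

How far along are O2-C3 and C1-O7 at the transition state? At the transition state, O2-C3 and C1-O7 are about equally far along. Over the whole stretch, O2-C3 reaches half of its change at 65% of the stretch of the path in which the bonds change, and C1-O7 reaches half of its change at 65% of that stretch. The sequence of these two bonds comes next. The blind forecast that C1-O7 would change before O2-C3 along the path stays open: the calculation does not settle it.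

Turning to the shape of the path, the forecast that the path would run in one stage does not hold: the path runs in two stages through a single transition state, with no minimum between them.

Back to O2-C3 and C1-O7: 99% into the stretch of the path in which the bonds change, the electronic energy at B3LYP-D3(BJ)/def2-SVP in the gas phase stands at 24.9 kcal/mol below the complex of the two partners; O2-C3 is 1.46 Å long (bond order 0.89), C1-O7 is 1.42 Å long (0.91).

At 99% of that stretch the path is not yet at its end: the energy there lies 5.1 kcal/mol above the minimum at the product end of the path. The calculation gives a reaction energy in electronic energy between the minima at the two ends of the path at B3LYP-D3(BJ)/def2-SVP in the gas phase that comes to -30.0 kcal/mol.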